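`C/[N:8]=[N+:6](\[N-:1]C)[CH3:9]`

C9-N1 is the bond to make and C9-N6 the bond to break in `C/[N:8]=[N+:6](\[N-:1]C)[CH3:9]>>C/[N:8]=[N:6]\[N:1](C)[CH3:9]`. In this step a carbon-nitrogen bond forms and a carbon-nitrogen bond breaks; the steps of its class, steps that start from one molecule, taken from two public data sets and computed anew, all share this pattern of bonds between the same elements. In the steps of one class the same bonds change and the same ones share an atom; the members have at most 9 non-hydrogen atoms. The reactant is an open chain of three nitrogen atoms, N8, N6 and N1, with a methyl group on each end atom. N6, the middle atom, carries a formal positive charge, a double bond to N8, a single bond to N1 and a third substituent, the methyl group with carbon C9. N1, the neighbour on the other side, carries a formal negative charge, and the molecule as a whole is neutral. C9 is the shared atom of the two changing bonds, and N6 and N1, the two nitrogen partners of C9, are bonded directly to each other. C9-N6 breaks and C9-N1 forms in the same step. At the saddle point three of the four labelled atoms form a ring, and the other labelled atom lies outside it. In the product N1 bears two methyl groups and its bond to N6, N6 bears its two nitrogen neighbours and no carbon, and neither atom has a formal charge. Measured from the minimum at the reactant end of the path, the two barriers share one level, B3LYP-D3(BJ)/def2-SVP, which also gave geometries and harmonic frequencies; the gas counts as ideal, 1 atm, 298.15 K; in this class one molecule passes through the saddle point. The Gibbs free energy of activation is the electronic barrier plus the changes in zero-point energy and thermal enthalpy, plus the entropy term, which is minus the temperature times the change in entropy. For this step the calculation gives 71.7 kcal/mol in electronic energy and 68.0 kcal/mol in free energy: its correction is -3.7 kcal/mol. The entropy term alone comes to -0.9 kcal/mol: a single molecule keeps its translation and nearly all its rotation on the way to the saddle point. Among 49 steps of this class the correction runs from -3.2 kcal/mol to -1.0 kcal/mol in four cases of five, with -1.8 kcal/mol as its median; the step told here lies under that range. On a further step of the class take 1.8 kcal/mol off the electronic barrier and keep a margin of 1.4 kcal/mol: that held in at least four of five counted steps. Applied here the rule yields 69.9 kcal/mol, the calculation 68.0 kcal/mol; that leaves 1.9 kcal/mol, which is outside the margin.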